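`C[C@H:5]1[CH:9]=[C:6](c2cccc([N+](=O)[O-])c2)[CH2:1][C:4]1=[O:2]`

Take out your pencils and start with the bonds. C5-C4 and C1-C4 are the two bonds that must break, and both of them hold C4 in the ring.

Here is the reaction as drawn, labels and all: `C[C@H:5]1[CH:9]=[C:6](c2cccc([N+](=O)[O-])c2)[CH2:1][C:4]1=[O:2]>>C/[CH:5]=[CH:9]/[C:6](c1cccc([N+](=O)[O-])c1)=[CH2:1].[C-:4]#[O+:2]`.

The step drawn here, read from left to right, is a cheletropic loss of carbon monoxide from a cyclic ketone to a diene.

Now read the left-hand structure with me, atom by atom. C4 is the carbonyl carbon, double-bonded to O2. Going round the ring from C4 you meet C5, which carries the methyl group and is a stereocentre, then C9, then C6, which carries the benzene ring with its nitro group, then C1, a methylene carbon, and so back to C4. That makes a ring of five atoms, and the ring holds one carbon-carbon double bond. That double bond lies between C9 and C6.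

Now read the right-hand side. C4 and O2 have left as carbon monoxide, a molecule of two atoms with a formal charge on each. The chain of four carbons, C5, C9, C6 and C1, is the diene. C5-C9 rises to a double bond, C6-C1 rises to a double bond, C9-C6 drops to a single bond, and C4-O2 rises to a triple bond. The methyl group stays on C5 and the nitrophenyl ring stays on C6.

You have the atoms; now you need the scale. For the numbers along the way, energies are given in electronic energy at B3LYP-D3(BJ)/def2-SVP in the gas phase, unless something else is named, and a barrier is counted from the minimum at the reactant end of the path. And the bond orders are of Wiberg's kind, in the IAO basis.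

Along the path the bonds change in one stage. Start the walk at C4 and look at its two bonds to the ring. In the calculation, at 26% of the stretch of the path in which the bonds change the electronic energy at B3LYP-D3(BJ)/def2-SVP in the gas phase is 37.1 kcal/mol above the minimum at the reactant end of the path, with C5-C4 at 1.92 Å (bond order 0.69), C1-C4 at 1.69 Å (0.84).

Where does the transition state lie? The transition state comes at 54% of the stretch of the path in which the bonds change. Judged by how far the bond changes have come, the transition state is central.

How high is it? The calculation gives a barrier in electronic energy above the minimum at the reactant end of the path at B3LYP-D3(BJ)/def2-SVP in the gas phase that comes to 52.6 kcal/mol, beside a barrier in electronic energy above the minimum at the reactant end of the path at ωB97M-V/def2-TZVP//B3LYP-D3(BJ)/def2-SVP in the gas phase that comes to 54.6 kcal/mol.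

Go back to C4 and its two bonds, C5-C4 and C1-C4, once more. On this computed path, at 75% of the stretch of the path in which the bonds change the electronic energy at B3LYP-D3(BJ)/def2-SVP in the gas phase is 46.2 kcal/mol above the minimum at the reactant end of the path, with C5-C4 at 2.41 Å (bond order 0.14), C1-C4 at 2.34 Å (0.17).

At 75% of that stretch the path is not yet at its end: the energy there lies 17.3 kcal/mol above the minimum at the product end of the path. The whole step carries a 28.9 kcal/mol reaction energy in electronic energy between the minima at the two ends of the path at B3LYP-D3(BJ)/def2-SVP in the gas phase. On the same geometries the more reliable ωB97M-V/def2-TZVP gives this step a reaction energy of +24.0 kcal/mol.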